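`CO[C:2](C)=[C:5]=O.Fc1cc(F)cc([CH:1]=[O:9])c1>>CO[C@:2]1(C)[C:5](=O)[O:9][C@H:1]1c1cc(F)cc(F)c1`

`CO[C:2](C)=[C:5]=O.CCC[CH:1]=[O:9]>>CCC[C@H:1]1[C@:2](C)(OC)[C:5](=O)[O:9]1`

The two reactions shown share their class: either one, taken from left to right as drawn, is a [2+2] cycloaddition of a ketene with a carbonyl compound to a beta-lactone.

The single change between the two structures is the group on C1: a 3,5-difluorophenyl group in the 3,5-difluorophenyl member, a propyl group in the propyl member. On the left-hand side of each reaction stand two molecules. One is the ketene, whose C2 carries a methoxy group and a methyl group and is double-bonded to C5. The other is an aldehyde, whose carbonyl carbon C1 is double-bonded to O9. On the right-hand side stands one molecule, the beta-lactone, with a four-membered ring. Its ring atoms are C1, C2, C5 and O9. The right-hand side has two bonds that the left-hand side lacks, the same in both members: C2-C1 forms between the ketene's methoxy-bearing carbon and the aldehyde carbon, and C5-O9 forms between the ketene's central carbon and the aldehyde oxygen. C2-C5 drops to a single bond, and C1-O9 drops to a single bond. The changed group sits directly on C1, an atom whose bonds change, on both sides. In the 3,5-difluorophenyl member a ring carbon joins C1, and the two fluorine atoms sit further off, each on a carbon separated from that carbon by one other ring carbon. In the propyl member a methylene end joins C1, and the other two carbons of the chain sit further off.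

Lower means more negative or less positive, and a lower member is named only where the two differ by more than 1.0 kcal/mol; a reaction energy is, for both members, the difference between the separate, relaxed molecules of the two sides, left-hand side subtracted from right-hand side; reactants and products keep the structures optimised at B3LYP-D3(BJ)/def2-SVP, at whichever level their energy is computed; neither the kind of energy nor the medium changes: each number is an electronic reaction energy in the gas phase.

At B3LYP/def2-SVP the 3,5-difluorophenyl member shows a reaction energy of -32.4 kcal/mol, the propyl member one of -35.4 kcal/mol, so that the propyl member lies 3.0 kcal/mol lower.

Taken at B3LYP-D3(BJ)/def2-SVP, the reaction energy is -39.8 kcal/mol in the 3,5-difluorophenyl member's case and -41.4 kcal/mol in the propyl member's; the propyl member's reaction energy is the lower of the two, by 1.6 kcal/mol.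

Subtracting the 3,5-difluorophenyl member's reaction energy from the propyl member's gives the energy of a formal exchange: the propyl member's reaction forwards, the 3,5-difluorophenyl member's backwards.

From B3LYP/def2-SVP to B3LYP-D3(BJ)/def2-SVP, -7.4 kcal/mol is the shift of the 3,5-difluorophenyl member's reaction energy and -6.0 kcal/mol that of the propyl member's: the difference goes from -3.0 kcal/mol to -1.6 kcal/mol, a change of 1.4 kcal/mol.

The count for this class covers 461 pairs built from 357 reactions: a pair's difference changes by a median of 0.9 kcal/mol, against 5.4 kcal/mol for a reaction energy alone, both as sizes; in eight pairs out of ten the change is 1.5 kcal/mol or less; of 396 pairs with a lower member at B3LYP/def2-SVP, that member is still the lower at B3LYP-D3(BJ)/def2-SVP in 379, the other one in none, and the call is too close in 17; the pairs counted for the class include this pair.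

Given a further pair from this class, take the difference at B3LYP-D3(BJ)/def2-SVP to be its value at B3LYP/def2-SVP: within 1.5 kcal/mol of that value eight times out of ten; the ranking is kept in 379 of 396 ranked pairs; single reaction energies are shifted at least twice as much, 5.4 kcal/mol against 0.9 kcal/mol in the median; agreement between the two settings is counted; the accuracy of either level is a separate matter.

This pair's own difference changes by 1.4 kcal/mol between the two settings, within the rule's 1.5 kcal/mol; at B3LYP/def2-SVP as at B3LYP-D3(BJ)/def2-SVP, the lower reaction energy belongs to the propyl member.

How often such an estimate holds was counted on some computed cases of the class; for further cases it may hold less often.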